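I start with the drawing: `[CH3:9][OH:5].COC(OC)C(C)(C)[CH:6]=[O:1]>>[CH2:9]=[O:5].COC(OC)C(C)(C)[CH2:6][OH:1]`. C9 carries O5 and three hydrogens, one of them H9. O5 carries H5. C6 carries O1 by a double bond and one hydrogen of its own. Next to C6 sits a quaternary carbon with two methyl groups and a dimethoxymethyl group. So H9 has to leave C9 for C6, and H5 has to leave O5 for O1. H9-C9 and O5-H5 break. H9-C6 and H5-O1 form. C9-O5 rises to a double bond, and C6-O1 drops to a single bond.

As drawn, from left to right, this step is an uncatalysed transfer of two hydrogens from an alcohol to a carbonyl group.

What would one expect from these structures? The forecaster reasoned that the carbonyl group would stay unactivated with no metal or acid present. It thought the move of H9 toward C6 would be costly. The forecaster argued that the quaternary carbon beside C6 would push the barrier up. The forecaster expected H5 to run ahead of H9. It reasoned that a proton arriving on O1 would make C6 more electrophilic. The forecaster pictured a proton shared between O5 and O1 at the transition state, while H9 would still be mostly bound to C9. It concluded that the path would run in two stages through one barrier: proton, then hydride. The forecaster judged the step to be close to thermoneutral. It inferred that the transition state should sit midway between complex and products and be central.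

I write those expectations down and go to the path. I fix my terms now: unless something else is named, an energy here is an electronic energy at B3LYP-D3(BJ)/def2-SVP in the gas phase, and a barrier is counted from the complex of the two partners. Bond orders are Wiberg bond orders in the IAO basis.

I watch the incoming contacts H9-C6 and H5-O1 here: 23% into the stretch of the path in which the bonds change, the electronic energy at B3LYP-D3(BJ)/def2-SVP in the gas phase stands at 15.8 kcal/mol above the complex of the two partners; H9-C6 is 1.70 Å long (bond order 0.11), H5-O1 is 1.50 Å long (0.15), H9-C9 is 1.12 Å long (0.84), O5-H5 is 0.98 Å long (0.72).

Where does the transition state lie? The transition state lies at 47% of the stretch of the path in which the bonds change. The blind forecast that the transition state would be central holds: judged by how far the bond changes have come at the transition state, 51% on average (under 40% early, over 60% late), the transition state is central; the per cent of the stretch says where it lies on the way, which is another measure.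

How high is that saddle point? The calculation gives a 35.4 kcal/mol barrier in electronic energy above the complex of the two partners at ωB97M-V/def2-TZVP//B3LYP-D3(BJ)/def2-SVP in the gas phase. Next to it stands a 29.5 kcal/mol barrier in electronic energy above the complex of the two partners at B3LYP-D3(BJ)/def2-SVP in the gas phase. The blind forecast of 37.0 kcal/mol for the barrier in electronic energy above the complex of the two partners at B3LYP-D3(BJ)/def2-SVP in the gas phase lies 7.5 kcal/mol over the calculated value.

Do the bonds change together or one after the other? At the transition state, H9-C6, H5-O1, H9-C9 and O5-H5 are about equally far along. The blind forecast that the path would run in two stages does not hold: along the path the bonds change in one stage.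

Now I take O5-H5 and H9-C6 as a pair: O5-H5 is half changed at 47% of the stretch of the path in which the bonds change, and H9-C6 is half changed at 47% of that stretch. The blind forecast that O5-H5 would change before H9-C6 along the path stays open: the calculation does not settle it.

Then I turn to the two bonds that break, H9-C9 and O5-H5, and read them on the far side of the saddle point: 96% into the stretch of the path in which the bonds change, the electronic energy at B3LYP-D3(BJ)/def2-SVP in the gas phase stands at 13.2 kcal/mol above the complex of the two partners; H9-C6 is 1.11 Å long (bond order 0.88), H5-O1 is 0.98 Å long (0.77), H9-C9 is 1.86 Å long (0.07), O5-H5 is 1.67 Å long (0.10).

The point at 96% of that stretch is not the path's end: its energy stands 7.0 kcal/mol above the minimum at the product end of the path. The calculation finds a 6.2 kcal/mol reaction energy in electronic energy between the minima at the two ends of the path at B3LYP-D3(BJ)/def2-SVP in the gas phase.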